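Look at `[H]/[N:9]=[CH:4]/[CH2:6][C:8](C)(N)[OH:5]` the way the forecaster did. The forecaster pictured a closed loop on first seeing the structures. You can trace that loop yourself from the drawing: H5 sits on O5, O5 on C8, C8 is joined to C6, C6 to C4, and C4 carries the imine nitrogen N9. That makes six atoms. What has to happen for `C[C:8](N)=[O:5]` and `[CH2:6]=[CH:4][NH2:9]` to come out? N9-H5 forms, O5-H5 breaks and C8-C6 breaks. C8-O5 rises to a double bond, C6-C4 rises to a double bond, and C4-N9 drops to a single bond.

How did the forecaster get from there to its guesses? The forecaster reasoned that C8 already bears an amino group and a hydroxyl group, so that it should be well prepared to become a carbonyl carbon. It reasoned that the amino group would support the developing carbonyl, and that N9 should take up the hydrogen readily. The forecaster thought that a loop of six atoms could be reached without trouble. These features were expected to help the barrier, but the forecaster held that breaking a carbon-carbon single bond along with a hydrogen transfer would still cost a good deal. For the geometry, C8-C6 was expected to be clearly stretched at the saddle point. The hydrogen was expected to be on its way from O5 but still closer to oxygen than to nitrogen. The forecaster argued that energy release would go with heavy reorganisation of bonds, so that the transition state should lie in the middle of the path.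

Now turn to the calculation, and start with the geometry. Where do the two breaking bonds begin? The calculation gives O5-H5 at 0.98 Å at the reactant end of the path and C8-C6 at 1.55 Å. At the saddle point it gives lengths of 1.16 Å for N9-H5 and 1.36 Å for O5-H5 and 1.92 Å for C8-C6 at the transition state. The guess that the hydrogen would still be closer to oxygen than to nitrogen at the saddle point does not hold. The reacting atoms there form the ring of six that you traced above, and the calculation finds a single imaginary frequency of 861i cm-1. Which stretch carries that mode? According to the calculation, of the stretching of the three forming and breaking bonds in the imaginary mode, O5-H5 makes up 59%, and of the stretching of the three forming and breaking bonds in the imaginary mode, C8-C6 makes up 8%.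

How far has each bond come? One convention is needed here: by bond order is meant the Wiberg bond order in the IAO basis, by charge the IAO charge, at B3LYP-D3(BJ)/def2-SVP. The calculation shows that N9-H5 has made 65% of its change in bond order at the transition state and that O5-H5 has made 65% of its change in bond order. For the carbon-carbon bond it finds that C8-C6 has made 43% of its change in bond order. Averaged by the calculation, on average the three forming and breaking bonds stand at 58% of their change in bond order. On the shape of the path, the calculation says that along the path the bonds change in one stage.

You now need energies, and they need a convention too: energies are given in electronic energy at M06-2X/def2-TZVP//B3LYP-D3(BJ)/def2-SVP in the gas phase, unless something else is named, and a barrier is counted from the minimum at the reactant end of the path. For the climb the calculation gives a barrier of 28.3 kcal/mol in electronic energy above the minimum at the reactant end of the path at M06-2X/def2-TZVP//B3LYP-D3(BJ)/def2-SVP in the gas phase. For the whole step it gives a reaction energy of -9.3 kcal/mol in electronic energy between the minima at the two ends of the path at M06-2X/def2-TZVP//B3LYP-D3(BJ)/def2-SVP in the gas phase.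

That leaves the guesses, one at a time. On the height of the climb, the blind forecast of 31.0 kcal/mol for the barrier in electronic energy above the minimum at the reactant end of the path at M06-2X/def2-TZVP//B3LYP-D3(BJ)/def2-SVP in the gas phase came out 2.7 kcal/mol too high. On the hydroxyl hydrogen, the blind forecast of 1.25 Å for O5-H5 at the transition state came out 0.11 Å too short, which counts as a hit. On the carbon-carbon bond, the forecast of 2.05 Å for C8-C6 came out 0.13 Å too long, which counts as a hit. On the place of the saddle point along the path, the blind forecast that the transition state would be central holds: this is a central transition state.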